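The bonds that have to change in `FC(F)(F)[C+]([CH:7]=[CH2:5])[C:2](Cl)=[CH2:6]>>FC(F)(F)C1=[C:2](Cl)[CH2:6][CH2:5][CH+:7]1` are C5-C6, C5-C7 and C2-C6. The step drawn here, read from left to right, is a 4 pi electrocyclic ring closure of a pentadienyl cation. The reactant is an open chain of five carbons, C5, C7, an unlabelled central carbon, C2 and C6 in that order, and it carries one formal positive charge, drawn on the central carbon. That central carbon has three neighbours: C7, C2 and the carbon of a trifluoromethyl group. C7 bears one hydrogen and is double-bonded to C5, a methylene end with two hydrogens. C2 bears a chlorine and is double-bonded to C6, the other methylene end, also with two hydrogens. The two atoms that have to meet, C5 and C6, are thus both unsubstituted methylene carbons, while the two substituents other than hydrogen stand on the central carbon and on C2. In the step, C5-C6 forms between the two methylene ends, so the chain closes on itself. C5-C7 drops to a single bond, and C2-C6 drops to a single bond. No atom or group leaves, and reactant and product are isomers. The product holds a new five-membered ring, made of C5, C6, C2, C7 and the carbon bearing the trifluoromethyl group. In it C5 and C6 are adjacent methylene groups, C2 keeps its chlorine and now has its double bond to the carbon bearing the trifluoromethyl group, and C7, with its one hydrogen, bears the formal positive charge. On geometries from B3LYP-D3(BJ)/def2-SVP throughout: electronic energies in the gas phase, with barriers from the reactant at its lowest located minimum. -0.4 kcal/mol: by so much this step's barrier moves from B3LYP-D3(BJ)/def2-SVP, 1.3 kcal/mol, to B3LYP-D3(BJ)/def2-TZVP, 0.9 kcal/mol. For that change the class's median is +0.1 kcal/mol over 87 steps computed alike; eight of ten lie between -0.8 kcal/mol and +0.4 kcal/mol; this step lies inside that span. The class's median move, +0.1 kcal/mol, is small: what counts on a next step of this class computed alike is the allowance: the barrier at B3LYP-D3(BJ)/def2-SVP with the median added came within 0.9 kcal/mol of the barrier at B3LYP-D3(BJ)/def2-TZVP in eight of ten or more of these steps. This step's own sum, 1.4 kcal/mol, misses its barrier at B3LYP-D3(BJ)/def2-TZVP by 0.5 kcal/mol: within the allowance; taken as it is, the barrier at B3LYP-D3(BJ)/def2-SVP misses that at B3LYP-D3(BJ)/def2-TZVP by 0.4 kcal/mol; this step is itself among the 87 steps counted.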